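The atoms, the bonds and the ring frame stay the same on both sides of this step, and one drawing serves for start and end: `c1(C)cccc(-[n:5]2nc3c(CSC3)[c:3]2[NH:2][C:8]([c:6]2ccc(C(C)(C)C)c[cH:4]2)=[O:1])c1`. The source of energies and coordinates is the neural network potential OrbMol v2. On the board we have a pyrazole ring fused to a second five-membered ring, in which sulfur sits between two methylene carbons. N5 carries a benzene ring with a meta methyl group. C3 carries N2, and N2 holds H2 and the carbonyl carbon C8. C8 holds O1 and C6, which belongs to a second benzene ring with a tert-butyl group opposite C6, and C4 is a ring carbon bonded to C6. What happens here is a turn around the carbon-nitrogen bond of an N-aryl amide. We picture O1 and the benzene ring on C8 swinging as one unit against C3 and H2. C3 has two neighbours in its ring: N5, with its methylbenzene ring, and the fusion carbon that leads to the sulfur ring.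

We put our questions on the board. Which partner keeps O1 company at each end, and how do the partners stand at the top? Does C8-N2 stretch as it turns? Does N2 stay in its plane or fold? Do the pyrazole and the benzene ring on C8 hold still meanwhile? What does the passage cost?

The side of O1 is held by C3 at the outset and by H2 at the finish. The dihedral angle O1-C8-N2-H2 runs from about 175° through 70° at the top to about 5°. The dihedral angle O1-C8-N2-C3 goes from about -5° at the outset to -58° at the top and to about -165° at the finish. At the top C3 and H2 straddle the carbonyl plane and lean toward O1. C8-N2 goes from 1.37 Å at the outset to 1.46 Å at the top and to 1.38 Å at the finish. At the outset the angle sum at N2 is 360°, at the top about 335°, at the finish 359°. C3-N2 turns as well on the way: at the outset the twist about C3-N2 (zero when flat) is about 25°, at the top about 30°, at the finish about 40°. The group joined through C8-C6 turns as well: the tilt about C8-C6, counted from flat, moves from about 25° through about 5° at the top to about 40°. OrbMol v2 was fitted to ωB97M-V/def2-TZVPD. Now we take up the energies of these three points. The measure is gas-phase electronic energy, from the starting minimum, where nothing else is named. For the passage we write a barrier of 13.2 kcal/mol in electronic energy, and beside it we write a free energy barrier of 12.7 kcal/mol at 298 K and one atmosphere (low modes treated after Grimme). The barrier rests on one initial conformer. End minus start comes to 0.4 kcal/mol in electronic energy, and the two count as level. The free energy of the step at 298 K comes to 0.3 kcal/mol. Only one of the two paths over the top was computed.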